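`[Pd:1]([C@@H:6]([CH2:4]c1cccc(/C=C2/SC(NC2=O)=O)c1Cl)C(OC)=O)([Br:3])<-[P:5](c1ccccc1)(c1ccccc1)c1ccccc1`

A: Beside the metal sit C6, which carries a methyl ester, and C4, which carries a benzene ring with a chlorine on it. Out on that ring, an alkene leads to a ring holding sulfur and an imide. The whole step reads `[Pd:1]([C@@H:6]([CH2:4]c1cccc(/C=C2/SC(NC2=O)=O)c1Cl)C(OC)=O)([Br:3])<-[P:5](c1ccccc1)(c1ccccc1)c1ccccc1>>[PdH:1]<-1(<-[CH:6](=[CH:4]1c1c(c(ccc1)/C=C1\C(=O)NC(=O)S1)Cl)C(OC)=O)(<-[P:5](c1ccccc1)(c1ccccc1)c1ccccc1)[Br:3]`.

B: The step is the loss of a beta hydrogen from a palladium alkyl to the metal. What sits on the metal besides that alkyl?

A: In the starting complex Pd1 bears triphenylphosphine and bromide. Where do the numbers in this account come from?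

B: A neural network potential named OrbMol v2 produced both energies and geometries. How do I read the marks around the metal?

A: An arrow shows a ligand atom that lends electrons to the metal, and arrows from neighbouring carbons stand together for one side-on hold. By the drawing, Pd1-H4 forms, and C4-H4 breaks; C4 joins Pd1 as part of the bound alkene.

B: Is any contact already in place before the step begins?

A: The drawing omits it, but at the start H4 and C4 are already held by Pd1, an agostic contact.

B: Where do the groups stand around the metal, and how does the alkene end up?

A: At the start C6 stands across Pd1 from P5, at the end the former H4 from Br3; rearranged forms were left out. The bound alkene ends with its two groups on opposite sides of the double bond.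

B: A blind forecaster saw the kind of step, the drawing and a short note on the start, and no number. It reasoned that the side-on contact from C4-H4 had already paid most of the cost of bringing the hydrogen to palladium, leaving a short slide of H4 onto Pd1 and a low barrier. It judged the arrival of H4 opposite the bromide favourable, as the weak bromide donor tolerated the strong hydride across from it, while the new alkene sat opposite the phosphine. It took the neutral, fairly electron-poor metal to hold the contact strongly, with C4-H4 already stretched in the minimum. It weighed the ester on C6, which strengthened the palladium-carbon bond and made the alkene a better acceptor, and concluded that loosening C6 cost somewhat more. It credited the aryl group on C4 with stabilising the developing alkene and any positive charge at C4, though it reckoned that the ortho chlorine twisted the ring, limited conjugation and added crowding near the phosphine, and it set the distant sulfur ring aside as a spectator. Finally it pictured a saddle point fairly late in the hydrogen transfer, with Pd1-H4 almost a full hydride bond and C4-H4 clearly broken but still in contact.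

A: OrbMol v2 was fitted to ωB97M-V/def2-TZVPD, and a small network trained at that level on similar steps corrected its electronic energies. Now the energies, please.

B: Gas-phase electronic energy is meant, measured from the starting form. The step passes through a saddle point 1.9 kcal/mol above the start. The path began from one starting conformer. 

A: How did the forecast of that barrier fare?

B: On the barrier the forecaster named 5.0 kcal/mol, which is 3.1 kcal/mol too high. The second minimum sits 1.0 kcal/mol below the first. In one direction, forward or back, the barrier lies near the method's error.

A: Where is the hydrogen at the transition state?

B: C4-H4 is 1.22 Å in the first minimum and 1.66 Å at the transition state. At the saddle point Pd1-H4 is 1.55 Å, in the second minimum 1.54 Å. On C4-H4 at the saddle point the forecaster named 1.48 Å, which is 0.18 Å too short. The guess for Pd1-H4 in the transition structure, 1.60 Å, lay 0.05 Å too long.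

A: And the carbons?

B: Pd1-C4 goes from 2.25 Å in the first minimum to 2.24 Å in the transition structure. At the saddle point Pd1-C6 is 2.16 Å; it is 2.05 Å in the first minimum and 2.28 Å in the second minimum. C6-C4 is 1.48 Å in the first minimum, 1.41 Å in the transition structure and 1.36 Å in the second minimum.

A: What do the phosphorus and the bromine do?

B: Pd1-P5 is 2.34 Å in the first minimum, 2.29 Å in the transition state and 2.24 Å in the second minimum. Pd1-Br3 comes to 2.48 Å in the transition structure, against 2.43 Å in the first minimum and 2.53 Å in the second minimum. The angle C6-Pd1-Br3 is 99° in the first minimum, 96° at the transition state and 88° in the second minimum.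

A: Does anything remain outside these energies?

B: Electronic energies contain no zero-point energy, and a hydrogen moves in this step.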